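On seeing the two structures, the forecaster thought of a cycloaddition between a four-carbon diene and a two-carbon alkene, closing a cyclohexene. The drawn structures support the bookkeeping. Partner A is `[CH2:5]=[CH:3][C:4](=[CH2:9])Cl`, which bears C3, C4, C5 and C9, and partner B is `CO/[CH:2]=[CH:6]/[N+](=O)[O-]`, which bears C2 and C6. The chlorine sits on C4, the methoxy group on C2 and the nitro group on C6. Two new bonds, C5-C2 and C9-C6, form, and in the product they are part of a six-membered ring in which the chlorine is left on the double bond joining C3 and C4.

The forecaster reasoned that the nitro group would make its alkene the electron-accepting component, and that the methoxy group would partly offset this by donation. It mistook the nitro-bearing carbon for the electrophilic end, which in this nitroalkene is the methoxy-bearing carbon, and so reasoned that the nitro-bearing carbon should accept its new bond more readily. The methoxy-bearing carbon was thought to carry the emerging positive character, so its bond to the diene was expected to be the longer of the two. The chlorine was thought to be a weak and mixed influence, so the difference between the two forming bonds was expected to stay moderate. For the barrier, the forecaster argued that the methoxy donation and the absence of any catalyst should push the value toward the upper end of the range it assumed for nitroalkene cycloadditions. As to the position of the saddle point, the forecaster pictured an ordinary cycloaddition and guessed a central transition state.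

The geometry comes first. In the optimised saddle point the reacting atoms form a ring of six atoms, in the endo arrangement, and the path has a single stage. On the methoxy side, the structure has C5-C2 at 2.16 Å at the transition state. The forecast of 2.40 Å for C5-C2 is 0.24 Å longer than the calculated value. On the nitro side, the calculation finds C9-C6 at 2.24 Å. For this second distance, the forecast of 2.05 Å for C9-C6 is 0.19 Å shorter than the calculated value.

The frontier orbitals of the separated partners can be set beside this geometry: the gap from the HOMO of partner A to the LUMO of partner B at B3LYP-D3(BJ)/def2-SVP, 4.6 eV, is smaller than the gap from the HOMO of partner B to the LUMO of partner A at B3LYP-D3(BJ)/def2-SVP, 6.3 eV.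

The height of the saddle point is the next question, and a convention is needed for it: barriers are counted from the separated molecules; unless something else is named they are given in electronic energy, in the gas phase, at ωB97M-V/def2-TZVP//B3LYP-D3(BJ)/def2-SVP. How the value depends on the functional and basis set can be stated directly: keeping the structures of the saddle point and of the minima on both sides as B3LYP-D3(BJ)/def2-SVP gave them, the barrier in electronic energy above the separated molecules in the gas phase is 17.6 kcal/mol at B3LYP-D3(BJ)/def2-SVP, 18.9 kcal/mol at M06-2X/6-31G(d), 23.4 kcal/mol at M06-2X/def2-TZVP, 26.3 kcal/mol at ωB97X-D/def2-TZVP and 24.4 kcal/mol at ωB97M-V/def2-TZVP. As to the barrier, the blind forecast of 20.0 kcal/mol for the barrier in electronic energy above the separated molecules at ωB97M-V/def2-TZVP//B3LYP-D3(BJ)/def2-SVP in the gas phase lies 4.4 kcal/mol under the calculated value. The product side of the same surface is given by a -45.6 kcal/mol reaction energy in electronic energy between the separate, relaxed molecules of the two sides at ωB97M-V/def2-TZVP//B3LYP-D3(BJ)/def2-SVP in the gas phase.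

What remains is how far the bonding has changed at the saddle point. Here bond orders are Wiberg bond orders in the IAO basis and charges are IAO charges, at B3LYP-D3(BJ)/def2-SVP. The two new bonds show a C5-C2 bond order of 0.40 at the transition state and a C9-C6 bond order of 0.35. Within partner B, the calculation gives a C2-C6 bond order of 1.34, and within partner A it gives a C3-C4 bond order of 1.35. Expressed as progress, on average the two forming bonds stand at 38% of their change in bond order. On the position along the path, the blind forecast that the transition state would be central does not hold: the saddle point is early.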